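Exam question: for the step `C[c:9]1[n:2][n:6][cH:7][n:5][n:8]1.CC(C)(C)[C:10]#[CH:1]>>CC(C)(C)[C:10]1=[CH:1][C@@:9]2(C)[N:2]=[N:6][C@@H:7]1[N:5]=[N:8]2`, which bonds change, where does the transition state lie and how high is the barrier?

The first reactant is a six-membered ring of two carbons and four nitrogens. In that ring C9 carries the methyl group and is bonded to N2 and N8, while C7 carries a hydrogen and is bonded to N6 and N5. In the alkyne, C10 carries the tert-butyl group and C1 carries a hydrogen. The drawn product joins C9 to C1 and C7 to C10, so C9-C1 and C7-C10 are new bonds and a bicycle closes. In that product C1-C10 is a double bond, and N2-N6 and N8-N5 gain double-bond character.

As drawn, from left to right, this step is a Diels-Alder reaction of an azine with an alkyne.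

The forecaster judged this alkyne a weakly activated partner. The forecaster reasoned that the triple bond would have to distort on the way to the transition state. It expected both features to raise the barrier. The forecaster reasoned that C1 would carry the larger coefficient for attack on the ring and that the tert-butyl group would keep C10 from closing on C7. It expected C9-C1 to lead and C7-C10 to lag. The forecaster expected a single stage through one transition state, because the alkyne would be too weakly polarised to support a zwitterionic plateau. The forecaster pictured both forming bonds as long at the transition state. It expected that transition state to be central.

The setting, unless another is named: electronic energy, B3LYP-D3(BJ)/def2-SVP, the gas phase, with a barrier measured from the complex of the two partners. The bond orders are of Wiberg's kind, in the IAO basis and the charges are IAO charges.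

The atoms to watch are C9, C1, C7 and C10. 25% of the way along the stretch of the path in which the bonds change, the electronic energy at B3LYP-D3(BJ)/def2-SVP in the gas phase lies 19.3 kcal/mol above the complex of the two partners; C9-C1 measures 2.36 Å (bond order 0.15), C7-C10 measures 2.45 Å (0.13).

Where does the transition state lie? The transition state is reached at 43% of the stretch of the path in which the bonds change. The blind forecast that the transition state would be central does not hold: judged by how far the bond changes have come at the transition state, 30% on average (under 40% early, over 60% late), the transition state is early; the per cent of the stretch says where it lies on the way, which is another measure.

How high is that transition state? The calculation gives a barrier that comes to 23.5 kcal/mol in electronic energy above the complex of the two partners at ωB97M-V/def2-TZVP//B3LYP-D3(BJ)/def2-SVP in the gas phase. Beside it stands a barrier that comes to 22.3 kcal/mol in electronic energy above the complex of the two partners at B3LYP-D3(BJ)/def2-SVP in the gas phase. The blind forecast of 18.0 kcal/mol for the barrier in electronic energy above the complex of the two partners at B3LYP-D3(BJ)/def2-SVP in the gas phase turned out 4.3 kcal/mol too low.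

Do C9-C1 and C7-C10 change together or one after the other? At the transition state, C9-C1 and C7-C10 are about equally far along. On the sequence, the blind forecast that C9-C1 would change before C7-C10 along the path has the numbers leaning in its favour: they put C9-C1 ahead, though not by enough on every measure for a firm call. Regarding the form of the path, the forecast that the path would run in one stage holds: along the path the bonds change in one stage.

The next point to read concerns C9-C1 and C7-C10 again. 77% of the way along the stretch of the path in which the bonds change, the electronic energy at B3LYP-D3(BJ)/def2-SVP in the gas phase lies 0.5 kcal/mol below the complex of the two partners; C9-C1 measures 1.76 Å (bond order 0.81), C7-C10 measures 1.86 Å (0.74).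

The path goes on beyond the point at 77% of that stretch: the energy there is still 31.4 kcal/mol above the minimum at the product end of the path. The step has a -31.9 kcal/mol reaction energy in electronic energy between the minima at the two ends of the path at B3LYP-D3(BJ)/def2-SVP in the gas phase.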